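`O=[N+]([O-])/[CH:1]=[CH:2]/[CH:9]=[CH2:4].CNC(=O)[CH:3]=[CH2:6]>>CNC(=O)[C@@H:3]1[C@H:1]([N+](=O)[O-])[CH:2]=[CH:9][CH2:4][CH2:6]1`

`FC(F)(F)/[CH:1]=[CH:2]/[CH:9]=[CH2:4].CNC(=O)[CH:3]=[CH2:6]>>CNC(=O)[C@H:3]1[C@@H:1](C(F)(F)F)[CH:2]=[CH:9][CH2:4][CH2:6]1`

Read from left to right, both reactions drawn here are of one class: each is a Diels-Alder reaction.

Both reactions share one dienophile, a terminal alkene whose C3 carries a methylcarbamoyl group, the amide nitrogen bearing one methyl group and one hydrogen; C6 is the methylene end of this alkene. Both also share a four-carbon diene chain running C1, C2, C9, C4, with double bonds at C2-C1 and C4-C9, a single bond at C9-C2, and a methylene end at C4. In the nitro member and the trifluoromethyl member alike, two bonds form, C4-C6 and C1-C3, and no bond breaks. C2-C1, C4-C9 and C6-C3 each drop to a single bond, and C9-C2 rises to a double bond. The one group that is changed stands on C1: the nitro member has a nitro group there, attached through its nitrogen, and the trifluoromethyl member has a trifluoromethyl group, attached through its carbon. C1 gains a new bond, which places the changed group directly on a reacting atom. Each product is a cyclohexene, a six-membered carbon ring of C3, C1, C2, C9, C4 and C6. Its neighbouring ring atoms C3 and C1 bear the methylcarbamoyl group and the changed group.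

Both kinds of energy rest on the geometries computed at B3LYP-D3(BJ)/def2-SVP, and the harmonic frequencies are computed there too; two barriers that lie 1.0 kcal/mol or less apart count as too close to call; either member's barrier starts from the separated molecules; every barrier below is computed at B3LYP-D3(BJ)/def2-SVP in the gas phase; the free energies are for 298.15 K, each molecule taken as an ideal gas at 1 atm; from two separated molecules a barrier in free energy also counts the free motion that is lost when the two move as one at the saddle point, which the electronic energy leaves out.

In electronic energy the barrier is 4.8 kcal/mol for the nitro member and 6.9 kcal/mol for the trifluoromethyl member; between the two lies a gap of 2.1 kcal/mol, the nitro member being the lower.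

In free energy the calculation gives 21.5 kcal/mol for the nitro member and 23.7 kcal/mol for the trifluoromethyl member; the gap is 2.2 kcal/mol, and the lower barrier is the nitro member's.

From electronic energy to free energy the nitro member's barrier moves by +16.7 kcal/mol and the trifluoromethyl member's by +16.8 kcal/mol; with its sign, as the trifluoromethyl member's barrier less the nitro member's, the gap reads +2.1 kcal/mol and then +2.2 kcal/mol: a move of 0.1 kcal/mol.

Across 3,505 counted pairs of 3,749 reactions in this class, the same change of the kind of energy moves a barrier by 15.0 kcal/mol in the median and a pair's gap by 0.3 kcal/mol, sizes without sign; eight of ten gaps move by 0.7 kcal/mol or less; the order that is called in electronic energy, in 2,051 pairs, stands in free energy in 1,832, is turned round in 1 and is too close to call in 218; the count takes in this pair too.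

For a further pair of this class, what the gap is in electronic energy serves as the estimate in free energy, and eight of ten stay within 0.7 kcal/mol of that; against a gap's 0.3 kcal/mol, a barrier's own median move is 15.0 kcal/mol: twice as much or more; none of these numbers says how accurate the harmonic treatment is.

This pair's gap moves by 0.1 kcal/mol, within the allowance of 0.7 kcal/mol; the nitro member has the lower barrier in electronic energy and in free energy alike: the order holds.

How often such an estimate holds was counted on some computed cases of the class; for further cases it may hold less often.

Outside that comparison, on the same geometries, the more reliable ωB97M-V/def2-TZVP gives electronic barriers of 13.1 kcal/mol for the nitro member and 15.3 kcal/mol for the trifluoromethyl member.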